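The bonds to make and to break can be read off the drawn step `COC[C:1]#[CH:8].C[S:3][OH:6]>>COC[C:1](=[CH2:8])[S@@:3](C)=[O:6]`: C8-H6 and C1-S3 form, and O6-H6 breaks. In the reactant `C[S:3][OH:6]`, H6 is bonded to O6, and S3 carries a methyl group and O6. In the reactant `[CH:8]#[C:1]COC`, C1 carries the methoxymethyl chain, and C8 is the terminal carbon with one hydrogen. In the product `[CH2:8]=[C:1](COC)[S@@:3](C)=[O:6]`, C8 carries two hydrogens and S3 is bonded to C1. C8-C1 is drawn triple on the left and double on the right, and the sulfur-oxygen link is drawn single on the left and double on the right. As drawn, from left to right, this step is a syn addition of a sulfenic acid to an alkyne over five centres, giving the vinyl sulfoxide.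

Three questions stay open. How high is the saddle point between these two ends? From which starting point is that height counted? And what becomes of the height when other methods supply the energy on the same structures?

A barrier is a difference between two energies, and both its ends and the method behind them have to be named. The setting, unless another is named: electronic energy, ωB97M-V/def2-TZVP//B3LYP-D3(BJ)/def2-SVP, the gas phase, with a barrier measured from the separated molecules. For this step the calculation arrives at a 12.0 kcal/mol barrier at ωB97M-V/def2-TZVP//B3LYP-D3(BJ)/def2-SVP in the gas phase, in electronic energy, above the separated molecules.

The second question concerns the lower end of that difference. The two partners can also meet in a complex, and this minimum stands at the reactant end of the path. This second starting point brings an 18.1 kcal/mol barrier at ωB97M-V/def2-TZVP//B3LYP-D3(BJ)/def2-SVP in the gas phase, in electronic energy, above the complex of the two partners. And what is the distance between the two zeros? Counted from the complex of the two partners the barrier in electronic energy at B3LYP-D3(BJ)/def2-SVP in the gas phase is 8.5 kcal/mol higher than counted from the separated molecules. The depth of the complex is no sharp number here: in a double-zeta basis close partners borrow each other's basis functions, and that lowers both the complex and the transition state by a few kcal/mol against the separated molecules.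

The third question leaves the saddle point and both minima untouched and changes only the method for the energy. Keeping the structures of the saddle point and of the minima on both sides as B3LYP-D3(BJ)/def2-SVP gave them, the barrier in electronic energy above the separated molecules in the gas phase is 6.1 kcal/mol at B3LYP-D3(BJ)/def2-SVP, 6.3 kcal/mol at B3LYP-D3(BJ)/6-31G(d), 11.8 kcal/mol at M06-2X/6-31G(d), 3.5 kcal/mol at PBE0-D3(BJ)/def2-SVP and 12.0 kcal/mol at ωB97M-V/def2-TZVP.

Each of these values can then be held against the level that produced the geometries. The comparison begins with a second basis set: set against B3LYP-D3(BJ)/def2-SVP, B3LYP-D3(BJ)/6-31G(d)//B3LYP-D3(BJ)/def2-SVP moves the barrier, counted from the separated molecules, by 0.2 kcal/mol: the two values count as about the same; both barriers are in electronic energy in the gas phase. Next comes a different functional: set against B3LYP-D3(BJ)/def2-SVP, M06-2X/6-31G(d)//B3LYP-D3(BJ)/def2-SVP raises the barrier, counted from the separated molecules, by 5.7 kcal/mol; both barriers are in electronic energy in the gas phase. The remaining comparison keeps the basis set of the geometries: set against B3LYP-D3(BJ)/def2-SVP, PBE0-D3(BJ)/def2-SVP//B3LYP-D3(BJ)/def2-SVP lowers the barrier, counted from the separated molecules, by 2.6 kcal/mol; both barriers are in electronic energy in the gas phase.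

Where does the step lead? The path ends in the minimum of the vinyl sulfoxide `C=C(COC)[S@@](C)=O`. The path has a -18.7 kcal/mol reaction energy at B3LYP-D3(BJ)/def2-SVP in the gas phase, in electronic energy, between the minima at the two ends of the path. The step has a -25.5 kcal/mol reaction energy at ωB97M-V/def2-TZVP//B3LYP-D3(BJ)/def2-SVP in the gas phase, in electronic energy, between the minima at the two ends of the path.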